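`NN[CH:1]=[O:5].N/[CH:2]=[CH:4]\[NH2:7]`

Student: How much does the barrier of this step move when the level of theory changes?

Tutor: Begin with the ring of atoms in which the bonds change. At the saddle point the reacting atoms form a ring of six: C1, C2, C4, N7, H7 and O5. The whole step is `NN[CH:1]=[O:5].N/[CH:2]=[CH:4]\[NH2:7]>>[H]/[N:7]=[CH:4]/[CH:2](N)[CH:1](NN)[OH:5]`. One molecule, `NN[CH:1]=[O:5]`, brings the carbonyl group made of C1 and O5. The other, `N/[CH:2]=[CH:4]\[NH2:7]`, brings the carbon-carbon double bond between C2 and C4, and the amino group on C4 that holds H7. Go round the ring. C1-C2 forms, and this joins the two molecules into `[H]/[N:7]=[CH:4]/[CH:2](N)[CH:1]([OH:5])NN`. O5-H7 forms while N7-H7 breaks, so the hydrogen passes from nitrogen to oxygen. C4-C2 drops to a single bond, N7-C4 rises to a double bond, and C1-O5 drops to a single bond.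

The saddle point and the minima on both sides of it were optimised at B3LYP-D3(BJ)/def2-SVP in the gas phase. Every other level is a single point on those geometries. Two questions are open. What does each change of level do to the barrier? And how high is the barrier at each level?

An energy needs a convention, and it is this one: barriers are counted from the separated molecules; unless something else is named they are given in electronic energy, in the gas phase, at B3LYP-D3(BJ)/def2-SVP.

Take the shifts in turn, beginning with the level whose name stands closest to the geometry's own. The calculation gives the following for it: in electronic energy in the gas phase, the change from B3LYP-D3(BJ)/def2-SVP to B3LYP/def2-SVP//B3LYP-D3(BJ)/def2-SVP raises the barrier, counted from the separated molecules, by 6.9 kcal/mol. For the remaining level the calculation finds that in electronic energy in the gas phase, the change from B3LYP-D3(BJ)/def2-SVP to ωB97M-V/def2-TZVP//B3LYP-D3(BJ)/def2-SVP raises the barrier, counted from the separated molecules, by 8.3 kcal/mol.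

Now the barriers themselves, in the same order of levels. At the geometry's own level the calculation gives a barrier in electronic energy above the separated molecules at B3LYP-D3(BJ)/def2-SVP in the gas phase that comes to 23.9 kcal/mol. Next the calculation gives a barrier in electronic energy above the separated molecules at B3LYP/def2-SVP//B3LYP-D3(BJ)/def2-SVP in the gas phase that comes to 30.8 kcal/mol. For the remaining level the calculation gives a barrier in electronic energy above the separated molecules at ωB97M-V/def2-TZVP//B3LYP-D3(BJ)/def2-SVP in the gas phase that comes to 32.2 kcal/mol.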